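Look at the drawing: `CCc1nc(NC(=O)NS(=O)(=O)c2cc(C)c(CCO)s2)sc1[S@:2]([CH2:8][CH:3]=[CH2:4])=[O:5]>>c1(CC)nc(sc1[S:2][O:5][CH2:4][CH:3]=[CH2:8])NC(NS(c1cc(c(CCO)s1)C)(=O)=O)=O`. In the reactant, sulfur S2 carries three groups: the oxygen O5, the methylene carbon C8 of the allyl chain, and a thiazole ring. An ethyl group stands on the ring carbon next to the one that bears S2. C8 is joined to C3, and C3 carries the double bond to the terminal carbon C4. The sulfonylurea and hydroxyethyl groups sit several bonds away from these atoms.

Which bonds have to change? C4-O5 forms and C8-S2 breaks. C3-C8 becomes a double bond, C4-C3 drops to a single bond, and S2-O5 becomes a single bond. In kind, the step is a [2,3]-sigmatropic shift of an allyl sulfoxide.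

What should you expect from the structures alone? The forecaster reasoned that the sulfur-carbon bond would be weak. It thought that the polarised sulfur-oxygen bond would supply a nucleophilic oxygen, so the forecaster judged that the reorganisation should come easily. It reasoned that the electron-poor ring should accept density from sulfur and should ease the barrier slightly. The forecaster pictured a forming carbon-oxygen bond that would be long, and it reasoned that the larger size of sulfur should stretch the breaking sulfur-carbon bond.

Now for the geometry. What are your reference lengths? You have C8-S2 at 1.83 Å in the path's first minimum and a C4-O5 distance of 1.43 Å at the product end of the path. The saddle point shows 2.01 Å for C4-O5 and 2.40 Å for C8-S2 at the saddle point. The forecast of 2.15 Å for C4-O5 proved 0.14 Å too long. On the sulfur side, the forecast of 2.35 Å for C8-S2 lay 0.05 Å too short.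

How far have the bonds changed there? GFN2-xTB gave the Wiberg bond orders. For the two bonds that form and break, you read C4-O5 with a bond order of 0.34 at the transition state and C8-S2 with a bond order of 0.37. The remaining three bonds show S2-O5 with a bond order of 1.60, C3-C8 with a bond order of 1.48 and C4-C3 with a bond order of 1.45.

How large is the barrier? Both energies and geometries were produced by the neural network potential OrbMol v2. The zero is the starting minimum, in gas-phase electronic energy, unless said otherwise. The climb comes out as a barrier of 24.6 kcal/mol. The blind guess of 20.0 kcal/mol for the barrier proved 4.6 kcal/mol too low. The path was followed from a single starting conformer.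

And the balance of the step? Here you get a -4.1 kcal/mol reaction energy, from start to end of the path. The potential was trained to match ωB97M-V in def2-TZVPD. To agree with DFT on like steps, the energy of the saddle point was lowered by three tenths of a kcal/mol. The sign of the gas-phase reaction energy is no guide to solution, where an allylic sulfoxide is as a rule favoured over its sulfenate, though less so with an electron-poor ring on sulfur.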